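Exam question: describe how the step `C/[N+:2]([CH2-:6])=[CH:3]/C.C1CC1[C:8]#[CH:7]>>C[N:2]1[CH2:6][CH:7]=[C:8](C2CC2)[C@@H:3]1C` runs, from the drawn structures to its end point.

Do C3-C8 and C6-C7 close in one motion, or does one of them run ahead of the other?

The step drawn here, read from left to right, is a 1,3-dipolar cycloaddition of an azomethine ylide to an alkyne.

Partner A is `[CH2-:6]/[N+:2](C)=[CH:3]\C`, which bears N2, C3 and C6, and partner B is `[CH:7]#[C:8]C1CC1`, which bears C7 and C8.

Which groups sit on the reacting atoms? In partner A, N2 bears a methyl group and the formal positive charge. It is joined to C3 by a drawn double bond and to C6, a methylene end with the formal negative charge. C3 carries a methyl group and one hydrogen. In partner B, C7 and C8 share a triple bond; C7 carries hydrogen and C8 a ring of three carbons.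

Two bonds form, C3-C8 and C6-C7, and the drawing shows no bond that breaks. The product holds a five-membered ring of N2, C3, C8, C7 and C6. C3-N2 drops to a single bond, and C8-C7 ends as the double bond of that ring.

The transition state holds the reacting atoms in a ring of five atoms. How long are the forming bonds there? The optimised structure has 2.49 Å for C3-C8 and 2.47 Å for C6-C7 at the transition state. The path closes with a C3-C8 distance of 1.52 Å at the product end of the path and a C6-C7 distance of 1.50 Å.

The bond orders are of Wiberg's kind, in the IAO basis and the charges are IAO charges, at B3LYP-D3(BJ)/def2-SVP. How far has each new bond come? The saddle point shows a bond order of 0.20 for C3-C8 at the transition state and a bond order of 0.24 for C6-C7. C3-C8 stands at 20% of its change in bond order, and C6-C7 stands at 22% of its change in bond order. The bonds of the starting partners stand at a bond order of 1.33 for C3-N2, a bond order of 1.32 for C6-N2 and a bond order of 2.60 for C8-C7.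

So what of the opening question? Along the path C6-C7 and C3-C8 change together, and at the transition state, C6-C7 and C3-C8 are about equally far along. The calculation assigns a synchronicity of 0.95 at the transition state. The path has a single stage. Where does the saddle point lie between the two ends? This is an early transition state.

Which partner gives electrons? Partner A has given up 0.15 e of charge at the transition state, and partner B has taken up 0.15 e of charge at the transition state.

Energies come next. Unless something else is named, an energy here is a free energy (low modes after Grimme, 1 atm) at ωB97M-V/def2-TZVP on geometries from B3LYP-D3(BJ)/def2-SVP in the gas phase, and a barrier is counted from the complex of the two partners. As for the orbitals, the gap from the HOMO of partner B to the LUMO of partner A at B3LYP-D3(BJ)/def2-SVP, 7.0 eV, is larger than the gap from the HOMO of partner A to the LUMO of partner B at B3LYP-D3(BJ)/def2-SVP, 5.0 eV.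

What does it cost to bend each partner into shape? The electronic distortion energy of partner A at B3LYP-D3(BJ)/def2-SVP in the gas phase, 6.7 kcal/mol, and that of partner B, 7.3 kcal/mol, are about the same. Set beside this cost is an electronic interaction energy of -13.6 kcal/mol between the two distorted partners at the transition state at B3LYP-D3(BJ)/def2-SVP in the gas phase.

How high is the barrier? The calculation gives a barrier of 9.5 kcal/mol in free energy (low modes after Grimme, 1 atm) above the complex of the two partners at ωB97M-V/def2-TZVP//B3LYP-D3(BJ)/def2-SVP in the gas phase.

Where does the step end? It ends with a reaction energy of -73.2 kcal/mol in free energy (low modes after Grimme, 1 atm) between the minima at the two ends of the path at ωB97M-V/def2-TZVP//B3LYP-D3(BJ)/def2-SVP in the gas phase.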